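I begin with the groups as drawn. One molecule is `C/[N+:3]([CH2-:6])=[CH:4]\c1ccccc1`. N3 carries a methyl group and stands between two carbons. C4 bears a phenyl group. C6 is a bare methylene end. The other molecule is `C[C:9]#[CH:7]`. C9 bears a methyl group. C7 bears a hydrogen. A triple bond joins these two carbons.

Each molecule offers two reacting carbons, so two pairings exist. I write down one of them: `C/[N+:3]([CH2-:6])=[CH:4]\c1ccccc1.C[C:9]#[CH:7]>>C[N:3]1[CH2:6][CH:7]=[C:9](C)[C@@H:4]1c1ccccc1`. Here C4-C9 forms and C6-C7 forms. In that product the phenyl-bearing C4 and the methyl-bearing C9 are neighbours. This path goes by the name substituted carbon at substituted carbon. Now the other pairing: `C/[N+:3]([CH2-:6])=[CH:4]\c1ccccc1.C[C:9]#[CH:7]>>C[N:3]1[CH2:6][C:9](C)=[CH:7][C@H:4]1c1ccccc1`. Here C4-C7 forms and C6-C9 forms. In this product C7, with its hydrogen, stands beside C4, and C9 stands beside C6. This path goes by the name substituted carbon at unsubstituted carbon. On both paths C4-N3 drops to a single bond. The bond between C7 and C9 is drawn double in both products. Both products are drawn with a five-membered ring.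

Which pairing comes first to mind from the structures? The forecaster reasoned that C6 would be the site of greatest nucleophilic character. It reasoned that the phenyl group would lower the orbital coefficient on C4. The forecaster argued that the methyl group on C9 would push electron density onto C7. It thought that a nucleophile would prefer C7, a premise that is probably mistaken, as the methyl group's push would leave C9 the more electrophilic end. On that premise, the forecaster expected that pairing C6 with C7 and C4 with C9 would pair the large coefficients. That pairing would also bring the two substituents next to each other. The forecaster judged that this penalty would stay small with long forming bonds. The forecaster expected that the substituted carbon at substituted carbon path would have the lower barrier.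

Here the level is ωB97M-V/def2-TZVP//B3LYP-D3(BJ)/def2-SVP in the gas phase, energies are told in electronic energy and a barrier is measured from the separated molecules, save where something else is named. On the barriers, the blind forecast that the substituted carbon at substituted carbon path would have the lower barrier does not hold: the barrier in electronic energy above the separated molecules at ωB97M-V/def2-TZVP//B3LYP-D3(BJ)/def2-SVP in the gas phase on the substituted carbon at unsubstituted carbon path, 1.1 kcal/mol, and that on the substituted carbon at substituted carbon path, 0.7 kcal/mol, are about the same.

I commit to that and walk each path to its saddle point. Bond orders are Wiberg bond orders in the IAO basis, at B3LYP-D3(BJ)/def2-SVP.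

I take the pairing of C4 with C9 now. C6-C7 at the transition state of the substituted carbon at substituted carbon path, 2.38 Å, is shorter than C4-C9, 2.56 Å. Next I check the bond orders on this path. C4-C9 has made 17% of its change in bond order at the transition state of the substituted carbon at substituted carbon path, and C6-C7 has made 23% of its change in bond order.

I turn to the pairing of C4 with C7. C4-C7 at the transition state of the substituted carbon at unsubstituted carbon path, 2.45 Å, and C6-C9, 2.44 Å, are about the same. Again I check the bond orders. C4-C7 has made 20% of its change in bond order at the transition state of the substituted carbon at unsubstituted carbon path, and C6-C9 has made 21% of its change in bond order. Read together for this path, C6-C9 and C4-C7 are about equally far along at the transition state of the substituted carbon at unsubstituted carbon path.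

Where do the two saddle points stand on their paths? The transition state is early in both paths.

Now I set the two barriers against each other. The barrier in electronic energy above the separated molecules at ωB97M-V/def2-TZVP//B3LYP-D3(BJ)/def2-SVP in the gas phase of the substituted carbon at substituted carbon path and that of the substituted carbon at unsubstituted carbon path lie 0.4 kcal/mol apart, which counts as about the same. As for naming one path, the substituted carbon at substituted carbon path and the substituted carbon at unsubstituted carbon path lie too close to name a winner.

What about the two products? The reaction energy in electronic energy between the separate, relaxed molecules of the two sides at ωB97M-V/def2-TZVP//B3LYP-D3(BJ)/def2-SVP in the gas phase on the substituted carbon at unsubstituted carbon path, -87.8 kcal/mol, and that on the substituted carbon at substituted carbon path, -88.6 kcal/mol, are about the same.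

I have one more pair of barriers to set side by side. The barrier in electronic energy above the separated molecules at B3LYP-D3(BJ)/def2-SVP in the gas phase on the substituted carbon at substituted carbon path, -1.5 kcal/mol, is lower than that on the substituted carbon at unsubstituted carbon path, -0.3 kcal/mol.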